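Student: Which number do I call the barrier of this step?

Tutor: Start with the bonds, which you can read from the labels in `C[Se:4]CC#N.C1CC1[C:3](=[O:1])[O:8][OH:9]>>C[Se@:4](CC#N)=[O:9].C1CC1[C:3]([OH:1])=[O:8]`: Se4-O9 and H9-O1 form, while O9-H9 and O9-O8 break. On the carbon side, C3-O1 drops to a single bond and O8-C3 rises to a double bond. So O9 leaves the peracid for Se4, and H9 passes from O9 to O1. The step drawn here, read from left to right, is an oxidation of a selenide to the selenoxide by a peracid.

How high does the saddle point between these two sides stand above the two starting molecules? And when that one structure is quoted in another kind of energy, where does its number land? Your question really lives here: one saddle point can carry several correct barriers.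

We need a convention to begin with: the level is ωB97M-V/def2-TZVP//B3LYP-D3(BJ)/def2-SVP in the gas phase, the energies are given in electronic energy and a barrier is counted from the separated molecules, unless something else is named. On that footing the calculation finds a barrier of 15.9 kcal/mol above the separated molecules, in electronic energy at ωB97M-V/def2-TZVP//B3LYP-D3(BJ)/def2-SVP in the gas phase. This is the bare electronic number, the bottom rung of a ladder that we now climb one kind of energy at a time.

What happens once zero-point energy is counted? The step then shows a barrier of 15.3 kcal/mol above the separated molecules, in electronic energy with zero-point energy at ωB97M-V/def2-TZVP//B3LYP-D3(BJ)/def2-SVP in the gas phase. Going from electronic energy to electronic energy with zero-point energy at B3LYP-D3(BJ)/def2-SVP in the gas phase moves the barrier, counted from the separated molecules, by 0.6 kcal/mol: the two values count as about the same. Enthalpy comes next, and here the saddle point carries a barrier of 15.5 kcal/mol above the separated molecules, in enthalpy at ωB97M-V/def2-TZVP//B3LYP-D3(BJ)/def2-SVP in the gas phase. Going from electronic energy to enthalpy at B3LYP-D3(BJ)/def2-SVP in the gas phase moves the barrier, counted from the separated molecules, by 0.4 kcal/mol: the two values count as about the same.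

What of free energy? Taken in its harmonic form, the step comes out with a barrier of 26.1 kcal/mol above the separated molecules, in free energy (harmonic, 1 atm) at ωB97M-V/def2-TZVP//B3LYP-D3(BJ)/def2-SVP in the gas phase. Going from electronic energy to free energy (harmonic, 1 atm) at B3LYP-D3(BJ)/def2-SVP in the gas phase raises the barrier, counted from the separated molecules, by 10.2 kcal/mol. The low modes can be handled another way, and that version gives a barrier of 27.9 kcal/mol above the separated molecules, in free energy (low modes after Grimme, 1 atm) at ωB97M-V/def2-TZVP//B3LYP-D3(BJ)/def2-SVP in the gas phase. Every rung so far stands on the same structure and the same two separated molecules.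

One setting remains, the standard state. The standard state of a free energy of dissolved molecules is the reference concentration at which every species is taken to stand when that free energy is quoted. On this standard state the harmonic free energy shows a barrier of 24.2 kcal/mol above the separated molecules, in free energy (harmonic, 1 M) at ωB97M-V/def2-TZVP//B3LYP-D3(BJ)/def2-SVP in the gas phase. And with the low modes handled as before, the step has a barrier of 26.0 kcal/mol above the separated molecules, in free energy (low modes after Grimme, 1 M) at ωB97M-V/def2-TZVP//B3LYP-D3(BJ)/def2-SVP in the gas phase. Going from electronic energy to free energy (low modes after Grimme, 1 M) at B3LYP-D3(BJ)/def2-SVP in the gas phase raises the barrier, counted from the separated molecules, by 10.1 kcal/mol.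

Where does the step lead once the saddle point is crossed? The step has a reaction energy of -39.0 kcal/mol between the minima at the two ends of the path, in electronic energy at B3LYP-D3(BJ)/def2-SVP in the gas phase. The path ends with a reaction energy of -40.7 kcal/mol between the minima at the two ends of the path, in electronic energy at ωB97M-V/def2-TZVP//B3LYP-D3(BJ)/def2-SVP in the gas phase.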